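How close can a forecast from the structures alone come to this barrier and these bond lengths?

Begin with what the forecaster could see: the structures and the bonds that change, and no number of the calculation. Here is the reaction as drawn: `[nH]1cc(c(=O)[c:8]([O-:3])c1C(=O)N(C)C)C(NCc1ccc(F)cc1)=O.c1cc(F)ccc1[CH2:7][Br:6]>>[CH2:7](c1ccc(F)cc1)[O:3][c:8]1c(=O)c(c[nH]c1C(N(C)C)=O)C(NCc1ccc(F)cc1)=O.[Br-:6]`. What happens here is a displacement of halide from an alkyl halide by an aryloxide. O3 bears the formal negative charge and sits on C8 of the ring. C7 is the methylene carbon of the fluorobenzyl bromide, bonded to Br6. O3-C7 forms and C7-Br6 breaks.

The forecaster pictured O3 attacking C7 from the side opposite bromine. It reasoned that the charge on O3 would spread through C8 into the ring carbonyl and the ring, but it was mistaken about the carbonyl, which is cross-conjugated: the charge spreads instead to the ring carbon that bears the dimethylamide. The forecaster reasoned that the ring with its two amide groups would stabilize that charge. The forecaster expected a weakly basic oxygen and a barrier above that of a simple alkoxide. The forecaster thought that contacts between the partners would add slightly to the barrier. The forecaster expected the fluorophenyl ring on C7 to lower the barrier through conjugation. It judged bromide a good leaving group. From these factors the forecaster inferred one figure for the barrier. The forecaster expected a stretched carbon-bromine bond at the transition state. It reasoned that the forming O3-C7 bond would be long, since the oxygen would be stabilized, but that reasoning is mistaken: by the Hammond postulate, a stabilized nucleophile points to a later transition state and a shorter forming bond.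

Now to the calculation. Geometries and energies come from the neural network potential OrbMol v2. One word on conventions: barriers count from the two partners' complex, in gas-phase electronic energy, unless noted. How high is the step? The computation returns a 16.8 kcal/mol barrier. The blind forecast of 13.0 kcal/mol for the barrier lies 3.8 kcal/mol under the calculated value. The barrier comes from a single starting conformer.

For the bonds, bond orders (Wiberg) and charges were taken from GFN2-xTB. The saddle point carries a bond order of 0.31 for O3-C7 in the transition structure, a bond order of 0.45 for C7-Br6 and a bond order of 1.35 for C8-O3. On the two partners, the substrate has given up charge at the saddle point, and the fluorobenzyl bromide has taken up charge at the saddle point.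

Now the bromine side. The reactant has a C7-Br6 separation of 1.98 Å at the path's reactant end, and the saddle point has C7-Br6 at 2.53 Å at the saddle. The forecast of 2.38 Å for C7-Br6 is 0.15 Å shorter than the calculated value.

Then the oxygen side. The product has O3-C7 measuring 1.46 Å in the path's last minimum, and the optimised saddle point shows an O3-C7 separation of 2.00 Å at the saddle point. The forecast of 2.00 Å for O3-C7 is exactly the calculated value. The potential stands in for ωB97M-V in def2-TZVPD.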